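`COC[CH:10]=[CH2:2].Fc1cc(F)cc([C:4](=[O:1])[O:5][OH:3])c1`

Trust the drawing and nothing beyond it. C2-O3, C10-O3 and H3-O1 have to form; O3-H3 and O3-O5 have to break. The reaction as drawn is `COC[CH:10]=[CH2:2].Fc1cc(F)cc([C:4](=[O:1])[O:5][OH:3])c1>>COC[C@H:10]1[CH2:2][O:3]1.Fc1cc(F)cc([C:4]([OH:1])=[O:5])c1`. As drawn, from left to right, this step is an epoxidation of an alkene by a peracid (the Prilezhaev reaction).

Read the labels with care. C2 is the methylene end of the double bond, C10 the end that carries the methoxymethyl group. O3 holds H3 and is bonded to O5, and O5 is bonded to C4, which also carries O1 by a double bond and the difluorophenyl ring. On the right, O3 is bonded to both C2 and C10, and the former H3 stands on O1. C2-C10 drops to a single bond, C4-O1 drops to a single bond, and O5-C4 rises to a double bond. So the oxygen atom O3 has to travel from the peracid to C2 and C10, and the hydrogen atom H3 has to pass from O3 to O1. Two things stay open on this drawing: where the transition state lies, and whether these bonds change together or one after the other.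

Before any number, the terms. Energies are given in electronic energy at B3LYP-D3(BJ)/def2-SVP in the gas phase, unless something else is named, and a barrier is counted from the complex of the two partners. The bond orders are of Wiberg's kind, in the IAO basis.

How far does O3 stand from C2 and C10 near the start of the stretch, and how far is H3 from O1? 1% into the stretch of the path in which the bonds change, the electronic energy at B3LYP-D3(BJ)/def2-SVP in the gas phase stands at 11.9 kcal/mol above the complex of the two partners; C2-O3 is 2.43 Å long (bond order 0.06), C10-O3 is 2.47 Å long (0.05), H3-O1 is 1.79 Å long (0.08), O3-H3 is 0.99 Å long (0.76), O3-O5 is 1.49 Å long (0.90).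

Where does the transition state lie? The transition state lies at 37% of the stretch of the path in which the bonds change. How high is it? The calculation gives a barrier in electronic energy above the complex of the two partners at B3LYP-D3(BJ)/def2-SVP in the gas phase that comes to 20.8 kcal/mol. Beside it stands a barrier in electronic energy above the complex of the two partners at ωB97M-V/def2-TZVP//B3LYP-D3(BJ)/def2-SVP in the gas phase that comes to 27.7 kcal/mol.

How far have the bonds moved at that point, taken as a group? The several forming and breaking bonds have made 27% of their change in bond order at the transition state, on average: by that measure (under 40% early, over 60% late) it is early; where it lies on the way, in per cent of the stretch, is another measure. Take O3 then: does it part from O5 or from H3 in greater measure at the transition state? At the transition state, O3-O5 is further along than O3-H3. Is C2-O3 any further along than H3-O1 there? At the transition state, C2-O3 is further along than H3-O1.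

Do the bonds change together or one after the other? Along the path O3-H3 lags behind O3-O5, and along the path C2-O3 changes before H3-O1. What of H3, caught between O3 and O1? Along the path H3-O1 and O3-H3 change together. Across all of this, the path runs in one stage.

What do O3-O5 and O3-H3 look like at a point beyond the transition state? 74% into the stretch of the path in which the bonds change, the electronic energy at B3LYP-D3(BJ)/def2-SVP in the gas phase stands at 5.2 kcal/mol above the complex of the two partners; C2-O3 is 1.67 Å long (bond order 0.75), C10-O3 is 1.78 Å long (0.65), H3-O1 is 1.57 Å long (0.24), O3-H3 is 1.09 Å long (0.60), O3-O5 is 2.17 Å long (0.11). Careful: the point at 74% of that stretch is not the path's end: its energy stands 59.8 kcal/mol above the minimum at the product end of the path. The step as drawn has a -54.6 kcal/mol reaction energy in electronic energy between the minima at the two ends of the path at B3LYP-D3(BJ)/def2-SVP in the gas phase.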